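At the reactant end of the path every bond is still the one drawn on the left of the reaction `C1CC1[C:4]#[N+:3][O-:1].C/[CH:5]=[CH:6]/C=O>>C[C@H:5]1[C:4](C2CC2)=[N:3][O:1][C@@H:6]1C=O`. The step drawn here, read from left to right, is a 1,3-dipolar cycloaddition of a nitrile oxide to an alkene. The left side holds two molecules. In `[O-:1][N+:3]#[C:4]C1CC1`, a cyclopropyl ring carries C4, and C4 is joined by a triple bond to N3. N3 bears a formal positive charge and is bonded in turn to O1, which bears a formal negative charge. The chain of O1, N3 and C4 is the three-atom unit of the reaction. In `C/[CH:5]=[CH:6]/C=O`, the double bond joins C5 and C6; C5 carries a methyl group, C6 carries the formyl group, and each of the two carries one hydrogen.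

On the right stands `C[C@H:5]1[C:4](C2CC2)=[N:3][O:1][C@@H:6]1C=O`, with a five-membered ring of O1, N3, C4, C5 and C6 and no formal charges. Two new bonds close this ring: C4-C5 forms at one end of the three-atom unit, and O1-C6 forms at the other. In the same step C5-C6 drops to a single bond, and C4-N3 goes from the triple bond of the left side to the double bond of the right side. O1-N3 is drawn as a single bond on both sides. The methyl group stays on C5, the formyl group on C6 and the cyclopropyl ring on C4, all three outside the new ring.

The drawings leave several questions open. How high is the climb between the two ends? Where on the path does the transition state lie? Do the two new bonds change together or one after the other?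

Unless something else is named, an energy here is an electronic energy at B3LYP-D3(BJ)/def2-SVP in the gas phase, and a barrier is counted from the complex of the two partners. Bond orders are Wiberg bond orders in the IAO basis. Two distances carry the account of the path, C4-C5 and O1-C6, each given with its bond order. 24% into the stretch of the path in which the bonds change, the electronic energy at B3LYP-D3(BJ)/def2-SVP in the gas phase stands at 13.8 kcal/mol above the complex of the two partners; C4-C5 is 2.21 Å long (bond order 0.23), O1-C6 is 2.45 Å long (0.13).

The next place to look is the top of the climb, where the reacting atoms form a ring of five atoms. Where does this top lie? The transition state comes at 32% of the stretch of the path in which the bonds change, and judged by how far the bond changes have come, the transition state is early. The transition state carries a 14.5 kcal/mol barrier in electronic energy above the complex of the two partners at B3LYP-D3(BJ)/def2-SVP in the gas phase. A further calculation on the same geometry gives a 17.3 kcal/mol barrier in electronic energy above the complex of the two partners at ωB97M-V/def2-TZVP//B3LYP-D3(BJ)/def2-SVP in the gas phase.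

Which of the two new bonds has come further at this top? C4-C5 is further along than O1-C6 at the transition state. And what of their order over the path as a whole? Along the path C4-C5 changes before O1-C6: C4-C5 is half changed at 40% of the stretch of the path in which the bonds change, and O1-C6 is half changed at 61% of that stretch. Does an intermediate interrupt the path? The path has a single stage.

Next to look at are the same two distances on the product side of the transition state. 50% into the stretch of the path in which the bonds change, the electronic energy at B3LYP-D3(BJ)/def2-SVP in the gas phase stands at 9.7 kcal/mol above the complex of the two partners; C4-C5 is 1.84 Å long (bond order 0.65), O1-C6 is 2.24 Å long (0.36). At 50% of that stretch the path is not yet at its end: the energy there lies 38.7 kcal/mol above the minimum at the product end of the path. The calculation gives a reaction energy of -29.0 kcal/mol in electronic energy between the minima at the two ends of the path at B3LYP-D3(BJ)/def2-SVP in the gas phase. On the same geometries the more reliable ωB97M-V/def2-TZVP gives this step a reaction energy of -39.2 kcal/mol.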